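`CC[C@@:4]1(CC(=O)OC)[CH2:2][C:5](=O)[O:1]1`

Four bonds, C2-C4, O1-C5, C2-C5 and C4-O1, are at stake in the step `CC[C@@:4]1(CC(=O)OC)[CH2:2][C:5](=O)[O:1]1>>CC[C:4](CC(=O)OC)=[O:1].O=[C:5]=[CH2:2]`. C2-C4 and O1-C5 break. C2-C5 rises to a double bond, and C4-O1 rises to a double bond. These four bonds are the whole of the four-membered ring as drawn. C2 is a methylene carbon bonded to both C4 and C5, and O1 is the ring oxygen bonded to C4 and C5. C5 also carries the carbonyl oxygen, while C4 carries the ethyl group and the side chain with the methyl ester. That side chain is drawn unchanged on both sides, and C4 ends up as the carbonyl carbon of `CCC(=O)CC(=O)OC`. C2 and C5 end up in `C=C=O`.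

As drawn, from left to right, this step is a [2+2] cycloreversion of a beta-lactone to a ketene and a carbonyl compound.

The saddle point and the minima on both sides were optimised at B3LYP-D3(BJ)/def2-SVP, and each other level named below is a single point on those geometries. How high is the saddle point above the reactant at each level? What does the reaction energy come to at each? How large is the shift between levels? These questions concern this one saddle point, and the answers carry no ranking of the levels.

For all that comes next, the level is B3LYP-D3(BJ)/def2-SVP in the gas phase and the energies are given in electronic energy, unless something else is named; a barrier is counted from the reactant at its lowest located minimum. On the level of the geometries, the calculation finds a barrier of 51.1 kcal/mol in electronic energy above the reactant at its lowest located minimum at B3LYP-D3(BJ)/def2-SVP in the gas phase. With the dispersion term left out, those geometries yield a barrier of 52.1 kcal/mol in electronic energy above the reactant at its lowest located minimum at B3LYP/def2-SVP//B3LYP-D3(BJ)/def2-SVP in the gas phase. The remaining level, on the same geometries, brings a barrier of 58.2 kcal/mol in electronic energy above the reactant at its lowest located minimum at ωB97X-D/6-311+G(d,p)//B3LYP-D3(BJ)/def2-SVP in the gas phase.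

Now the two sides of the step, the lactone and its two fragments. The level of the geometries has a reaction energy in electronic energy between the separate, relaxed molecules of the two sides at B3LYP-D3(BJ)/def2-SVP in the gas phase that comes to 29.4 kcal/mol. With the dispersion term left out, those geometries have a reaction energy in electronic energy between the separate, relaxed molecules of the two sides at B3LYP/def2-SVP//B3LYP-D3(BJ)/def2-SVP in the gas phase that comes to 23.6 kcal/mol. The remaining level, on the same geometries, has a reaction energy in electronic energy between the separate, relaxed molecules of the two sides at ωB97X-D/6-311+G(d,p)//B3LYP-D3(BJ)/def2-SVP in the gas phase that comes to 29.9 kcal/mol.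

What is the size of each shift, set against the level of the geometries? Taking the levels in the same order, at B3LYP-D3(BJ)/def2-SVP, in electronic energy, the D3(BJ) dispersion term moves the barrier, counted from the reactant at its lowest located minimum, by 1.0 kcal/mol, which counts as about the same. For the remaining level, in electronic energy in the gas phase, the change from B3LYP-D3(BJ)/def2-SVP to ωB97X-D/6-311+G(d,p)//B3LYP-D3(BJ)/def2-SVP raises the barrier, counted from the reactant at its lowest located minimum, by 7.1 kcal/mol.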